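Which carbon of the ylide bonds to which carbon of the alkyne when these two molecules meet?

Good question; let us start from the drawings. Take the ylide, `C=C/[CH:3]=[N+:8](\C)[CH2-:1]`. Its nitrogen N8 bears a methyl group and a formal positive charge, and it is joined to both carbon ends of the dipole. C3 is the end with the double bond to N8, and it carries a vinyl group. C1 is a methylene end with the formal negative charge and no substituent. Now the alkyne, `c1coc(C[C:7]#[CH:5])n1`. C5 is the terminal carbon and keeps its hydrogen. C7 is the internal carbon, and it carries a methylene linker to an oxazole ring; I will call that whole substituent the oxazolylmethyl group. So each partner brings one substituted carbon, C3 and C7, and one unsubstituted carbon, C1 and C5.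

That leaves two ways to join them. In both, two bonds form and a ring of five atoms closes, made of C3, N8, C1 and the two alkyne carbons. On the path called substituted carbon at substituted carbon, C3 bonds to C7 and C1 bonds to C5: `C=C/[CH:3]=[N+:8](\C)[CH2-:1].c1coc(C[C:7]#[CH:5])n1>>C=C[C@@H:3]1[N:8](C)[CH2:1][CH:5]=[C:7]1Cc1ncco1`. On the path called substituted carbon at unsubstituted carbon, C3 bonds to C5 and C1 bonds to C7: `C=C/[CH:3]=[N+:8](\C)[CH2-:1].c1coc(C[C:7]#[CH:5])n1>>C=C[C@H:3]1[N:8](C)[CH2:1][C:7](Cc2ncco2)=[CH:5]1`. Either way C3-N8 drops to a single bond, and the ring keeps a double bond between the two former alkyne carbons. When C3 bonds to C7, the vinyl group and the oxazolylmethyl group stand on neighbouring ring atoms. When C3 bonds to C5, that atom lies between the two carbons that bear them.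

Before any calculation, a forecaster looked at these structures alone. The forecaster reasoned that the oxazolylmethyl group would be a mild alkyl-type group and would polarise the alkyne only weakly. The forecaster thought that the orbitals would then discriminate only weakly between the two pairings. The forecaster argued that the room around each reacting atom would decide the matter. It reasoned that C3 meeting C7 would put the two groups side by side and leave the two open atoms to pair with each other. It reasoned that the rival pairing would match each encumbered atom with an open partner. The forecaster expected that the substituted carbon at unsubstituted carbon path would have the lower barrier by a gap it could name.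

What follows is electronic energy at ωB97M-V/def2-TZVP on geometries from B3LYP-D3(BJ)/def2-SVP in the gas phase, with each barrier counted from the separated molecules, wherever nothing else is named. Turning to the two barriers: the blind forecast that the substituted carbon at unsubstituted carbon path would have the lower barrier does not hold: the barrier in electronic energy above the separated molecules at ωB97M-V/def2-TZVP//B3LYP-D3(BJ)/def2-SVP in the gas phase on the substituted carbon at substituted carbon path, -3.3 kcal/mol, is lower than that on the substituted carbon at unsubstituted carbon path, -2.0 kcal/mol. The blind forecast of 2.0 kcal/mol for the gap by which the substituted carbon at unsubstituted carbon path would lie below the other, both barriers taken in electronic energy above the separated molecules at ωB97M-V/def2-TZVP//B3LYP-D3(BJ)/def2-SVP in the gas phase, came out 3.3 kcal/mol too large.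

Now let us walk each path to its saddle point. For the words ahead, by bond order is meant the Wiberg bond order in the IAO basis, by charge the IAO charge, at B3LYP-D3(BJ)/def2-SVP. Look at the two forming bonds on the path where C3 meets C7. There, C1-C5 at the transition state of the substituted carbon at substituted carbon path, 2.34 Å, is shorter than C3-C7, 2.58 Å. Then comes the rival pairing, where C3 meets C5: C1-C7 at the transition state of the substituted carbon at unsubstituted carbon path, 2.39 Å, is shorter than C3-C5, 2.45 Å, and at the transition state of the substituted carbon at unsubstituted carbon path, C1-C7 and C3-C5 are about equally far along. As for the position of each saddle point on its path, the transition state is early in both paths.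

With both saddle points in view, we can come back to your question. The barrier in electronic energy above the separated molecules at ωB97M-V/def2-TZVP//B3LYP-D3(BJ)/def2-SVP in the gas phase of the substituted carbon at unsubstituted carbon path lies 1.3 kcal/mol above that of the substituted carbon at substituted carbon path. The substituted carbon at substituted carbon path is favoured over the substituted carbon at unsubstituted carbon path, of the paths computed.

Now compare the charges at the two saddle points. The two paths are about the same in the charge on C3 and the charge on C1, all at the transition state. On the alkyne carbons, the path joining C3 to C7 has -0.07 e on C7 at the transition state of the substituted carbon at substituted carbon path and -0.24 e on C5. The path joining C3 to C5 has -0.25 e on C5 at the transition state of the substituted carbon at unsubstituted carbon path and -0.07 e on C7.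

Next, look at the two products. For the whole step, the reaction energy in electronic energy between the separate, relaxed molecules of the two sides at ωB97M-V/def2-TZVP//B3LYP-D3(BJ)/def2-SVP in the gas phase on the substituted carbon at substituted carbon path, -85.4 kcal/mol, and that on the substituted carbon at unsubstituted carbon path, -84.6 kcal/mol, are about the same. Finally, the barrier in electronic energy above the separated molecules at B3LYP-D3(BJ)/def2-SVP in the gas phase on the substituted carbon at substituted carbon path, -6.6 kcal/mol, is lower than that on the substituted carbon at unsubstituted carbon path, -4.2 kcal/mol.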